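`Oc1c[nH:1][cH:5][cH:6]1`

Question: how does the hydrogen H6 travel from C6 to C5 in `Oc1cc[nH]c1`, how high is the barrier, and where on the path does the transition state lie?

Start from the structures as drawn. The reactant `Oc1c[nH:1][cH:5][cH:6]1` is a five-membered ring with one nitrogen, N1, which carries a hydrogen. C5 is bonded to N1 on one side and to C6 on the other, and it holds one hydrogen of its own. C6 carries H6, and its other ring neighbour is the carbon that bears the hydroxyl group. In the product `OC1=[C-:6][CH2:5][NH:1][CH+]1` C5 holds two hydrogens, C6 holds none and is drawn with a negative formal charge, and the ring carbon between N1 and the hydroxyl-bearing carbon is drawn with a positive formal charge. Two bonds must change as drawn: C6-H6 breaks and C5-H6 forms. C5, C6 and H6 are the reacting atoms, so the transition state contains a ring of three atoms.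

What would one expect from these structures alone? The forecaster reasoned that the shift should cost the cyclic conjugation of the ring and should also be disfavoured by symmetry, so that the barrier would be very high; the point about symmetry is mistaken, since this shift, the reverse of a hydrogen shift to a neighbouring carbene-like carbon, is symmetry-allowed. The forecaster thought that N1 and the hydroxyl group could support the two charged ends only once the hydrogen had largely moved. It therefore expected a late transition state. The forecaster argued that H6 would have to be pulled off C6 before it could bond to C5, so that C6-H6 should change before C5-H6. It also expected a single passage over one saddle, with no intermediate.

Now follow the path. Two conventions come before any number: unless something else is named, an energy here is an electronic energy at B3LYP-D3(BJ)/def2-SVP in the gas phase, and a barrier is counted from the minimum at the reactant end of the path. Likewise, the bond orders are of Wiberg's kind, in the IAO basis and the charges are IAO charges.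

The place to look is where H6 stands between its two carbons. The calculation gives such a point: at 48% of the stretch of the path in which the bonds change the electronic energy at B3LYP-D3(BJ)/def2-SVP in the gas phase is 69.1 kcal/mol above the minimum at the reactant end of the path, with C5-H6 at 1.29 Å (bond order 0.44), C6-H6 at 1.34 Å (0.46). From here the question is where the top of the profile is. According to the calculation, the transition state comes at 58% of the stretch of the path in which the bonds change. The climb comes out as a 70.2 kcal/mol barrier in electronic energy above the minimum at the reactant end of the path at B3LYP-D3(BJ)/def2-SVP in the gas phase. A second level on the same geometry gives a 67.3 kcal/mol barrier in electronic energy above the minimum at the reactant end of the path at ωB97M-V/def2-TZVP//B3LYP-D3(BJ)/def2-SVP in the gas phase. On the height, the blind forecast of 70.0 kcal/mol for the barrier in electronic energy above the minimum at the reactant end of the path at B3LYP-D3(BJ)/def2-SVP in the gas phase came out 0.2 kcal/mol too low, which counts as a hit. On the position, the blind forecast that the transition state would be late holds: judged by how far the bond changes have come, the transition state is late.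

How do the two bonds to H6 compare in their progress? The calculation finds that C6-H6 reaches half of its change at 46% of the stretch of the path in which the bonds change, and that C5-H6 reaches half of its change at 49% of that stretch. In addition, at the transition state, C6-H6 and C5-H6 are about equally far along. On the sequence, the blind forecast that C6-H6 would change before C5-H6 along the path stays open: the calculation does not settle it.

Beyond the saddle, look at H6 near the product end, where it should be counted among the hydrogens of C5. The calculation shows that at 95% of the stretch of the path in which the bonds change the electronic energy at B3LYP-D3(BJ)/def2-SVP in the gas phase is 63.9 kcal/mol above the minimum at the reactant end of the path, with C5-H6 at 1.12 Å (bond order 0.85), C6-H6 at 1.87 Å (0.07). On the shape of the path, the blind forecast that the path would run in one stage holds: along the path the bonds change in one stage.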